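In `CCC[CH-:7][S+:1](CC)[CH2:4][CH3:2]`, the negatively charged carbon C7 carries a propyl chain and is bonded to the positively charged sulfur S1. S1 also bears two ethyl groups. In one of them, C4 is the methylene carbon on S1 and C2 is the terminal methyl carbon, which holds the hydrogen H2. The reaction as drawn is `CCC[CH-:7][S+:1](CC)[CH2:4][CH3:2]>>CCC[CH2:7][S:1]CC.[CH2:4]=[CH2:2]`. The step drawn here, read from left to right, is an alpha',beta elimination of a free sulfonium ylide over five centres, the ylide carbon taking the beta hydrogen, giving an alkene and a sulfide. The one reactant molecule stands opposite two product molecules, the sulfide `CCC[CH2:7][S:1]CC` and the alkene `[CH2:4]=[CH2:2]`. On the product side, C7-H2 is a new bond, and it gives C7 a second hydrogen. The C2-H2 bond is gone, and C4-S1 breaks, which separates the labelled ethyl unit from sulfur. C2-C4 rises to a double bond, with C2 and C4 as the two methylene ends of the alkene. Neither product carries a formal charge, and S1 is the neutral sulfur of the sulfide.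

In this class one molecule becomes two; each reaction energy is the difference between the separate, relaxed molecules of the two sides: what the product side has, less what the reactant side has; energies, geometries and harmonic frequencies alike come from B3LYP-D3(BJ)/def2-SVP, gas phase; the free energies refer to 298.15 K and to ideal gases at 1 atm each; by the entropy term is meant minus the temperature times the step's change of entropy: plus where entropy falls, minus where it rises. The electronic reaction energy of this step, -27.9 kcal/mol, becomes -39.0 kcal/mol in free energy: the correction amounts to -11.1 kcal/mol. By itself the entropy term is -10.3 kcal/mol: each of the two products has translation and rotation of its own, where the one reactant had a single share; zero-point energy and thermal enthalpy account for the other -0.8 kcal/mol of the correction. Whatever the class, over 8,900 computed steps in which one molecule becomes two, the largest with 27 non-hydrogen atoms, the corrections have -15.2 kcal/mol as their median, and four in five of them lie from -17.1 kcal/mol to -13.4 kcal/mol; a step of an unknown class can go by the rule by the count of molecules: take 15.2 kcal/mol off its electronic reaction energy, with a margin of 1.9 kcal/mol. The margin is too narrow for some kinds of splitting, though, which take off about 18 kcal/mol. In this class by itself 62 steps are counted: a median correction of -13.0 kcal/mol, with four in five from -13.9 kcal/mol to -12.0 kcal/mol; this step lies over that range. For a further step of the class: take 13.0 kcal/mol off its electronic reaction energy to obtain the one in free energy; margin 1.0 kcal/mol, which is that range's greatest distance from the median and holds at least four in five of the counted corrections; both margins are on the correction between the two kinds of energy, neither on the level's own error. For this step the count of molecules alone leads to -43.1 kcal/mol, the calculation to -39.0 kcal/mol: a gap of 4.1 kcal/mol, outside the count's margin of 1.9 kcal/mol. The class's rule yields -27.9 kcal/mol less 13.0 kcal/mol, that is -40.9 kcal/mol, and leaves 1.9 kcal/mol to the computed -39.0 kcal/mol: outside the class's margin of 1.0 kcal/mol; the nearer estimate is the class's.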